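`O=[C:4]=[CH:1]Br.Clc1ccccc1[CH:2]=[O:8]>>O=[C:4]1[C@H:1](Br)[C@H:2](c2ccccc2Cl)[O:8]1`

`O=[C:4]=[CH:1]Br.FC(F)[CH:2]=[O:8]>>O=[C:4]1[C@H:1](Br)[C@H:2](C(F)F)[O:8]1`

One class holds both reactions shown: taken from left to right as drawn, either one is a [2+2] cycloaddition of a ketene with a carbonyl compound to a beta-lactone.

Both reactions start from the same ketene, which has bromine on C1 and a double bond from C1 to C4, and each pairs it with an aldehyde whose carbon C2 is doubly bonded to O8. On the right-hand side of each stands a single molecule, the beta-lactone, with a four-membered ring. That ring is made up of C1, C2, O8 and C4. The right-hand side has two bonds that the left-hand side lacks: C1-C2 forms, joining the bromine-bearing ketene carbon to the aldehyde carbon, and C4-O8 forms, joining the other ketene carbon to the aldehyde oxygen. The double bonds are what is gone: C1-C4 drops to a single bond, and C2-O8 drops to a single bond. The one change from member to member is the group on C2. In the 2-chlorophenyl member it is a 2-chlorophenyl ring, and in the difluoromethyl member it is a difluoromethyl group. On the left-hand side that group sits directly on the aldehyde carbon C2, and on the right-hand side directly on the ring carbon C2, between C1 and O8, so on both sides it stands on an atom whose bonds change. The chlorine stands on the ring carbon next to the one bonded to C2, and the two fluorines share the carbon bonded to C2.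

Which member has the lower, that is the more negative, reaction energy is said only for differences above 1.0 kcal/mol; the reaction energies compared are electronic ones, from the single level B3LYP-D3(BJ)/def2-SVP; one definition serves both members: right-hand side less left-hand side, taken between the separate, relaxed molecules of the two sides; in the solvent model no structure is relaxed again: reactants and products stand as optimised in the gas phase.

Taken in the gas phase, the reaction energy is -34.1 kcal/mol in the 2-chlorophenyl member's case and -38.9 kcal/mol in the difluoromethyl member's; the difluoromethyl member's reaction energy is the lower of the two, by 4.8 kcal/mol.

The reaction energies in a conductor-like polarizable continuum model of acetonitrile are -34.5 kcal/mol (the 2-chlorophenyl member) and -40.3 kcal/mol (the difluoromethyl member); the difluoromethyl member's reaction energy is the lower of the two, by 5.8 kcal/mol.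

Run the difluoromethyl member's reaction forwards and the 2-chlorophenyl member's backwards, on paper: the energy of that exchange is the difluoromethyl member's reaction energy less the 2-chlorophenyl member's.

The 2-chlorophenyl member's reaction energy shifts by -0.4 kcal/mol between the gas phase and the conductor-like model of acetonitrile; the difluoromethyl member's shifts by -1.4 kcal/mol; with its sign, the difference is -4.8 kcal/mol before and -5.8 kcal/mol after the change, 1.0 kcal/mol apart.

Within the class (461 counted pairs from 357 reactions), a reaction energy shifts by 0.5 kcal/mol in the median, a difference by 0.3 kcal/mol (sizes only); eight in ten differences change by 0.8 kcal/mol at most; a lower member can be named in the gas phase in 393 pairs: in the conductor-like model of acetonitrile the same member is lower in 383, the other in none, and the call is too close in 10; this pair is part of that count.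

For a pair of the class that was not counted, the difference in the conductor-like model of acetonitrile can be put equal to the one in the gas phase, a rule that is off by 0.8 kcal/mol or less eight times out of ten; in 383 of the 393 ranked pairs the lower member stays the same; for a single reaction energy the median shift is 0.5 kcal/mol, above the difference's 0.3 kcal/mol yet under two times that; whether the continuum model is right in itself, these counts do not say.

In this pair the difference changes by 1.0 kcal/mol, outside the rule's 0.8 kcal/mol; the ranking is the same both times: the difluoromethyl member lies lower in the gas phase and in the conductor-like model of acetonitrile.

How often such an estimate holds was counted on some computed cases of the class; for further cases it may hold less often.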